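`c1coc(S[C:9]([O:1][CH2:2][CH:5]=[CH2:7])=[S:8])c1`

As drawn, C9 carries three things: the oxygen O1, the sulfur S8 held by a double bond, and a second sulfur that ties it to a furan ring. O1 in turn carries an allyl group, with C2 as the methylene end on the oxygen, C5 as the middle carbon and C7 as the other end, joined to C5 by a double bond. The step reads `c1coc(S[C:9]([O:1][CH2:2][CH:5]=[CH2:7])=[S:8])c1>>c1coc(S[C:9](=[O:1])[S:8][CH2:7][CH:5]=[CH2:2])c1`. As drawn, from left to right, this step is a [3,3] rearrangement of an O-allylic thiono compound to the S-allylic thiolo compound, drawn as one step. Comparing the two ends, S8-C7 forms and O1-C2 breaks. C9-O1 rises to a double bond and S8-C9 drops to a single bond. C2-C5 rises to a double bond and C5-C7 drops to a single bond. In the calculation, the reacting atoms form a ring of six atoms at the saddle point, a boat.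

How high is that saddle point? Does the answer depend on the kind of energy quoted? Where does the count start, and where does the step end?

To begin, what follows is electronic energy at ωB97M-V/def2-TZVP on geometries from B3LYP-D3(BJ)/def2-SVP in the gas phase, with each barrier counted from the reactant at its lowest located minimum, wherever nothing else is named. The step has a barrier of 30.8 kcal/mol in electronic energy above the reactant at its lowest located minimum at ωB97M-V/def2-TZVP//B3LYP-D3(BJ)/def2-SVP in the gas phase. Zero-point energy comes in next, with a barrier of 29.5 kcal/mol in electronic energy with zero-point energy above the reactant at its lowest located minimum at ωB97M-V/def2-TZVP//B3LYP-D3(BJ)/def2-SVP in the gas phase. The enthalpy of activation is the heat that a mole of reactant must take up to reach the saddle point, with vibrations and thermal motion counted in. For this quantity the calculation gives a barrier of 29.2 kcal/mol in enthalpy above the reactant at its lowest located minimum at ωB97M-V/def2-TZVP//B3LYP-D3(BJ)/def2-SVP in the gas phase. Next stands a barrier of 29.9 kcal/mol in free energy (harmonic, 1 atm) above the reactant at its lowest located minimum at ωB97M-V/def2-TZVP//B3LYP-D3(BJ)/def2-SVP in the gas phase. The standard state is the next thing to vary, and that gives a barrier of 29.9 kcal/mol in free energy (harmonic, 1 M) above the reactant at its lowest located minimum at ωB97M-V/def2-TZVP//B3LYP-D3(BJ)/def2-SVP in the gas phase. A different treatment of the low modes gives a barrier of 29.9 kcal/mol in free energy (low modes after Grimme, 1 atm) above the reactant at its lowest located minimum at ωB97M-V/def2-TZVP//B3LYP-D3(BJ)/def2-SVP in the gas phase. With both of these changes in place, the step has a barrier of 29.9 kcal/mol in free energy (low modes after Grimme, 1 M) above the reactant at its lowest located minimum at ωB97M-V/def2-TZVP//B3LYP-D3(BJ)/def2-SVP in the gas phase.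

The path also has a minimum at its reactant end, a starting point of its own. From there the step has a barrier of 29.5 kcal/mol in electronic energy above the minimum at the reactant end of the path at ωB97M-V/def2-TZVP//B3LYP-D3(BJ)/def2-SVP in the gas phase.

The step shows a reaction energy that comes to -14.1 kcal/mol in electronic energy between the minima at the two ends of the path at B3LYP-D3(BJ)/def2-SVP in the gas phase. The step ends with a reaction energy that comes to -15.4 kcal/mol in electronic energy between the minima at the two ends of the path at ωB97M-V/def2-TZVP//B3LYP-D3(BJ)/def2-SVP in the gas phase.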